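Look at the groups around the reacting atoms in this reaction: `C[N+:9]([B-:6](F)(F)[CH2:8][C:7](c1ccc(Cl)cc1)=[CH2:2])=[CH2:1]>>C[N:9]([B:6](F)F)[CH2:1][CH2:2][C:7](c1ccc(Cl)cc1)=[CH2:8]`. The step drawn here, read from left to right, is a transfer of the allyl group from boron to the imine carbon within the adduct of an allylborane with an imine, over a ring of six, giving an aminoborane.

What sits at the nitrogen end? N9 carries a methyl group and a formal positive charge, and it is joined by a double bond to C1, a bare methylene end, and by a single bond to B6. And on the boron? B6 carries two fluorines and a formal negative charge, and its remaining bond goes to C8, a methylene carbon. C8 is joined to C7, and C7 bears the para-chlorophenyl group and a double bond to C2, the second methylene end. You can trace one chain of six atoms here, from C1 through N9, B6, C8 and C7 to C2, with a methylene carbon at each end.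

Which bonds change? C2-C1 forms, and it links the two ends of that chain. C8-B6 breaks. N9-C1 drops to a single bond, C2-C7 drops to a single bond, and C7-C8 rises to a double bond. How do the reacting atoms lie at the saddle point? In the calculation, the six of them form a ring in the chair shape.

What is new in the product? C2 now bears C1 and C7 on single bonds, C8 is a methylene end on C7, and B6 holds two fluorines and N9, with no formal charge on boron or nitrogen.

Counted from the reactant at its lowest located minimum: electronic energies, gas phase, geometries from B3LYP-D3(BJ)/def2-SVP throughout. +1.4 kcal/mol: by so much this step's barrier moves from B3LYP-D3(BJ)/def2-SVP, 3.4 kcal/mol, to B3LYP-D3(BJ)/def2-TZVP, 4.8 kcal/mol. The class's own record, 192 steps computed alike: a median move of +1.4 kcal/mol, eight of ten from +1.0 kcal/mol to +1.9 kcal/mol: this step lies inside that span. The class's median added to the barrier at B3LYP-D3(BJ)/def2-SVP estimates the barrier at B3LYP-D3(BJ)/def2-TZVP for a next step computed alike, 0.5 kcal/mol being the allowance: of the steps counted, eight of ten or more bear that out. By themselves this step's two barriers differ by 1.4 kcal/mol; once the median is added the distance is 0.0 kcal/mol (the sum: 4.8 kcal/mol): within the allowance. The 192 steps counted include this step.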